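`C/[CH:4]=[C:7](C)\[N:9]=[N:2]/[CH3:8]`

Bonds to start with. C8-C4 forms. C8-N2 breaks. That is the whole of what is made and broken: a methyl group leaves one end of a chain and lands on the other.

I write down the reactant, `C/[CH:4]=[C:7](C)\[N:9]=[N:2]/[CH3:8]`. The methyl carbon C8 hangs on N2. N2 is double-bonded to N9. N9 is single-bonded to C7. C7 is double-bonded to C4. I walk the chain: C8, N2, N9, C7, C4. Five atoms. When C8 reaches across to C4, the reacting atoms form a ring of five at the saddle point.

Now the product, `C[CH:4]([C:7](C)=[N+:9]=[N-:2])[CH3:8]`. C4 carries the new methyl group. C7-C4 drops to a single bond. C7-N9 rises to a double bond. N2 keeps only N9 as a neighbour and is drawn with a negative formal charge; N9 is drawn with a positive one. I commit to that picture and move on.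

The saddle point and the minima on both sides of it were optimised at B3LYP-D3(BJ)/def2-SVP. Every other level is a single point on those structures.

What is open? How high is the barrier at the geometry's own level? What do the other two levels make of it? Which way does each shift go, and by how much? For that I need a convention: energies are given in electronic energy at B3LYP-D3(BJ)/def2-SVP in the gas phase, unless something else is named, and a barrier is counted from the minimum at the reactant end of the path.

Barriers now, one level after another. The methyl shift comes out this way: keeping the structures of the saddle point and of the minima on both sides as B3LYP-D3(BJ)/def2-SVP gave them, the barrier in electronic energy above the minimum at the reactant end of the path in the gas phase is 56.9 kcal/mol at B3LYP-D3(BJ)/def2-SVP, 57.8 kcal/mol at B3LYP/def2-SVP and 63.2 kcal/mol at ωB97M-V/def2-TZVP.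

Reaction energies next, in the same order. For the geometry's own level I note a reaction energy in electronic energy between the minima at the two ends of the path at B3LYP-D3(BJ)/def2-SVP in the gas phase that comes to -15.9 kcal/mol. Next stands a reaction energy in electronic energy between the minima at the two ends of the path at B3LYP/def2-SVP//B3LYP-D3(BJ)/def2-SVP in the gas phase that comes to -16.2 kcal/mol. The third level brings a reaction energy in electronic energy between the minima at the two ends of the path at ωB97M-V/def2-TZVP//B3LYP-D3(BJ)/def2-SVP in the gas phase that comes to -12.6 kcal/mol.

Only now the shifts against the geometry's own level. For the climb to the saddle point, going from B3LYP-D3(BJ)/def2-SVP to B3LYP/def2-SVP//B3LYP-D3(BJ)/def2-SVP, in electronic energy in the gas phase, moves the barrier, counted from the minimum at the reactant end of the path, by 0.9 kcal/mol, which counts as about the same. And for the remaining level, going from B3LYP-D3(BJ)/def2-SVP to ωB97M-V/def2-TZVP//B3LYP-D3(BJ)/def2-SVP, in electronic energy in the gas phase, raises the barrier, counted from the minimum at the reactant end of the path, by 6.3 kcal/mol.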